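`C[Si:2](C)(C)[C@@H:9]1[CH:3]=[CH:5][C:6](C2CC2)=[CH:8]1`

A: The ring has five carbons and two double bonds. A trimethylsilyl group sits on C9, which also keeps one hydrogen. The ring neighbours of C9 are C3 and C8, and C3 carries only hydrogen. The cyclopropyl group stands on C6, which is joined to C5 and C8.

B: Then write out the step.

A: As drawn, it is `C[Si:2](C)(C)[C@@H:9]1[CH:3]=[CH:5][C:6](C2CC2)=[CH:8]1>>C[Si:2](C)(C)[C@H:3]1[CH:9]=[CH:8][C:6](C2CC2)=[CH:5]1`. The step drawn here, read from left to right, is a [1,5]-sigmatropic shift of a silyl group around a cyclopentadiene ring.

B: Which bonds change?

A: Si2-C3 forms and Si2-C9 breaks. In the ring, C3-C5 drops to a single bond and C9-C8 rises to a double bond. C5-C6 rises to a double bond and C6-C8 drops to a single bond.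

B: What would one expect from the structures alone?

A: The forecaster pictured silicon bridging C9 and C3 in a compact transition state. It reasoned that the long bonds and empty orbitals of silicon would stabilize the partial bonding at both ends. The cyclopropyl group at C6 should not alter the barrier much. The forecaster assumed that this group would gain roughly the same donor stabilization in both isomers. It wrongly reasoned that the silyl and cyclopropyl groups would stand further apart in the product, when in fact their spacing on the ring is the same as in the reactant. On that mistaken premise, the product was expected to be very slightly more stable.

B: How high is the climb?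

A: Unless something else is named, an energy here is an electronic energy at ωB97M-V/def2-TZVP on geometries from B3LYP-D3(BJ)/def2-SVP in the gas phase, and a barrier is counted from the reactant at its lowest located minimum. On that footing the calculation shows a barrier in electronic energy above the reactant at its lowest located minimum at ωB97M-V/def2-TZVP//B3LYP-D3(BJ)/def2-SVP in the gas phase that comes to 14.1 kcal/mol. The blind forecast of 14.0 kcal/mol for the barrier in electronic energy above the reactant at its lowest located minimum at ωB97M-V/def2-TZVP//B3LYP-D3(BJ)/def2-SVP in the gas phase came out 0.1 kcal/mol too low, which counts as a hit.

B: And once the vibrations count?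

A: First comes a barrier in electronic energy with zero-point energy above the reactant at its lowest located minimum at ωB97M-V/def2-TZVP//B3LYP-D3(BJ)/def2-SVP in the gas phase that comes to 14.0 kcal/mol. Next stands a barrier in enthalpy above the reactant at its lowest located minimum at ωB97M-V/def2-TZVP//B3LYP-D3(BJ)/def2-SVP in the gas phase that comes to 13.5 kcal/mol. The free energy then brings a barrier in free energy (harmonic, 1 atm) above the reactant at its lowest located minimum at ωB97M-V/def2-TZVP//B3LYP-D3(BJ)/def2-SVP in the gas phase that comes to 14.5 kcal/mol.

B: How are the soft vibrations treated?

A: Grimme's treatment places the entropy of each vibration between that of a harmonic oscillator and that of a free rotor, nearer the rotor the softer the vibration, while zero-point energy and enthalpy stay harmonic. With it we have a barrier in free energy (low modes after Grimme, 1 atm) above the reactant at its lowest located minimum at ωB97M-V/def2-TZVP//B3LYP-D3(BJ)/def2-SVP in the gas phase that comes to 14.5 kcal/mol.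

B: And the standard state?

A: Here there are two entries: a barrier in free energy (harmonic, 1 M) above the reactant at its lowest located minimum at ωB97M-V/def2-TZVP//B3LYP-D3(BJ)/def2-SVP in the gas phase that comes to 14.5 kcal/mol, and a barrier in free energy (low modes after Grimme, 1 M) above the reactant at its lowest located minimum at ωB97M-V/def2-TZVP//B3LYP-D3(BJ)/def2-SVP in the gas phase that comes to 14.5 kcal/mol.

B: Is there another starting point for the count?

A: The path has a starting minimum of its own, and it shows a barrier in electronic energy above the minimum at the reactant end of the path at ωB97M-V/def2-TZVP//B3LYP-D3(BJ)/def2-SVP in the gas phase that comes to 14.0 kcal/mol.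

B: Where does the step lead?

A: The path shows a reaction energy in electronic energy between the minima at the two ends of the path at ωB97M-V/def2-TZVP//B3LYP-D3(BJ)/def2-SVP in the gas phase that comes to -0.4 kcal/mol. The relaxed molecules give a reaction energy in electronic energy between the separate, relaxed molecules of the two sides at ωB97M-V/def2-TZVP//B3LYP-D3(BJ)/def2-SVP in the gas phase that comes to -0.4 kcal/mol. The geometry level gives a reaction energy in electronic energy between the minima at the two ends of the path at B3LYP-D3(BJ)/def2-SVP in the gas phase that comes to -0.5 kcal/mol. As for the balance between the two isomers, the blind forecast of -1.0 kcal/mol for the reaction energy in electronic energy between the separate, relaxed molecules of the two sides at ωB97M-V/def2-TZVP//B3LYP-D3(BJ)/def2-SVP in the gas phase came out 0.6 kcal/mol too low, which counts as a hit.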